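Here is my step: `C/[C:4](=[CH:2]/[CH-:1][N+:6](c1cccc(C#N)c1)=[CH2:10])[CH3:5]>>C[C:4](/[CH:2]=[CH:1]\[N:6](c1cccc(C#N)c1)[CH3:10])=[CH2:5]`. I have to make H5-C10 and break H5-C5. One hydrogen, H5, has to pass from C5 to C10. I read the two ends. C5 is a methyl carbon on C4. C10 is the methylene carbon on N6. N6 carries the formal plus charge and C1 carries the formal minus charge. The chain that links the two ends runs through C4, C2, C1 and N6. In the product neither charge remains, and N6 bears a new methyl group. The drawing asks for more than the hydrogen. C5-C4 rises to a double bond, C2-C1 rises to a double bond, C4-C2 drops to a single bond, and N6-C10 drops to a single bond. The cyano group on the aryl ring stays as drawn.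

As drawn, from left to right, this step is a [1,6] shift of hydrogen from a methyl group, cis to the dipole on the far carbon of the vinyl group, to the methylene end of a vinyl azomethine ylide, giving an N-methyl-1-aminodiene.

The saddle point and the minima on both sides were optimised at B3LYP-D3(BJ)/def2-SVP in the gas phase. Every other level I meet is a single point on those structures. I have three questions. How high is the barrier for moving H5 at the geometry's own level? What do the other levels give for this saddle point? How far does each one stand from the geometry's own value?

Unless the sentence names something else, read every energy as electronic energy at B3LYP-D3(BJ)/def2-SVP in the gas phase and every barrier as measured from the reactant at its lowest located minimum. The calculation starts me off with a barrier that comes to 4.1 kcal/mol in electronic energy above the reactant at its lowest located minimum at B3LYP-D3(BJ)/def2-SVP in the gas phase. I stay on the same basis set and take the dispersion term away, and I have a barrier that comes to 5.5 kcal/mol in electronic energy above the reactant at its lowest located minimum at B3LYP/def2-SVP//B3LYP-D3(BJ)/def2-SVP in the gas phase. Next comes a barrier that comes to 3.7 kcal/mol in electronic energy above the reactant at its lowest located minimum at M06-2X/6-31G(d)//B3LYP-D3(BJ)/def2-SVP in the gas phase. The last single point brings a barrier that comes to 5.8 kcal/mol in electronic energy above the reactant at its lowest located minimum at ωB97M-V/def2-TZVP//B3LYP-D3(BJ)/def2-SVP in the gas phase.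

Now the other end of the path. How much energy separates the two minima once the former H5 sits on C10 and the charges are gone? I begin again with the geometry's own level, which has a reaction energy that comes to -26.1 kcal/mol in electronic energy between the reactant and the product, each at its lowest located minimum at B3LYP-D3(BJ)/def2-SVP in the gas phase. With the dispersion term taken away, I have a reaction energy that comes to -25.0 kcal/mol in electronic energy between the reactant and the product, each at its lowest located minimum at B3LYP/def2-SVP//B3LYP-D3(BJ)/def2-SVP in the gas phase. Next comes a reaction energy that comes to -31.7 kcal/mol in electronic energy between the reactant and the product, each at its lowest located minimum at M06-2X/6-31G(d)//B3LYP-D3(BJ)/def2-SVP in the gas phase. The last single point brings a reaction energy that comes to -31.5 kcal/mol in electronic energy between the reactant and the product, each at its lowest located minimum at ωB97M-V/def2-TZVP//B3LYP-D3(BJ)/def2-SVP in the gas phase.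

Back to the barrier, one level at a time, in the same order. At B3LYP-D3(BJ)/def2-SVP, in electronic energy, the D3(BJ) dispersion term lowers the barrier, counted from the reactant at its lowest located minimum, by 1.4 kcal/mol. I note that and move to the next level. Going from B3LYP-D3(BJ)/def2-SVP to M06-2X/6-31G(d)//B3LYP-D3(BJ)/def2-SVP, in electronic energy in the gas phase, moves the barrier, counted from the reactant at its lowest located minimum, by 0.4 kcal/mol: the two values count as about the same. One level remains. Going from B3LYP-D3(BJ)/def2-SVP to ωB97M-V/def2-TZVP//B3LYP-D3(BJ)/def2-SVP, in electronic energy in the gas phase, raises the barrier, counted from the reactant at its lowest located minimum, by 1.7 kcal/mol.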